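`c1c(N2C(c3ccccc3C2=O)=O)cnc([c:5]1)N(C(=O)c1occc1C)C[CH:7]=[CH2:6]`

How far apart are C5 and C6 at the saddle, and how high is the barrier to joining them?

The reaction as drawn: `c1c(N2C(c3ccccc3C2=O)=O)cnc([c:5]1)N(C(=O)c1occc1C)C[CH:7]=[CH2:6]>>c1cc(C)c(o1)C(=O)N1c2[c:5](cc(N3C(c4ccccc4C3=O)=O)cn2)[CH2:6][CH:7]C1`.

The drawing shows a closure of a six-membered ring by an aryl radical on an allyl group.

Reading the reactant: C5 is the pyridine ring carbon that carries the unpaired electron, and it stands next to the ring carbon holding the amide nitrogen. That nitrogen also carries the allyl group, whose terminal carbon is C6 and whose inner carbon is C7. Its third substituent is a methylfuran carbonyl group. A phthalimide nitrogen is attached to the pyridine ring, one ring carbon away from C5.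

Which bonds change? C6-C5 forms. C6-C7 becomes single, and in the product the unpaired electron stands on C7. As drawn, nothing breaks. In the product, the amide nitrogen, its methylene carbon, C7, C6, C5 and the ring carbon next to C5 make up the new ring.

Two questions for the saddle point. What separates the two carbons that are joining? And does C6-C7 there look like the alkene bond or like the single bond?

The calculation returns C6-C5 measuring 2.34 Å at the saddle, alongside C6-C7 measuring 1.34 Å at the saddle point. For comparison, the optimised structures give a C6-C7 separation of 1.32 Å at the reactant end of the path. Beside these stand C6-C7 measuring 1.49 Å at the path's end and C6-C5 measuring 1.51 Å at the path's end.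

Now the energy: what is the barrier, and where does the step finish? For the energies, numbers mean gas-phase electronic energy, measured from the path's first minimum. The neural network potential OrbMol v2 supplied both geometries and energies. The calculation puts joining C5 to C6 at a 4.8 kcal/mol barrier. For the step as a whole, the computed figure is a reaction energy that comes to -39.9 kcal/mol from one end of the path to the other. The path was followed from a single initial conformer. The potential approximates ωB97M-V in def2-TZVPD.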